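What does the top of the path look like in this step, and what does it cost: `Cc1ccc([C:9]#[N+:2][CH-:3]/[CH:6]=[C:10](/C)[CH3:8])cc1>>Cc1ccc(/[CH:9]=[N:2]/[CH:3]=[CH:6]\[C:10](C)=[CH2:8])cc1`?

The step drawn here, read from left to right, is a [1,6] shift of hydrogen from a methyl group, cis to the dipole on the far carbon of the vinyl group, to the nitrile carbon of a C-vinyl nitrile ylide, giving a 2-azatriene.

Reading the drawing first. On the left, C9 carries the methylated benzene ring and is triply bonded to N2, which bears a formal plus. C3, next to N2, bears a formal minus. Then comes C6, double-bonded to C10. C10 holds two methyl groups, and C8 is one of them. The methyl on the ring is a bystander. Walking the chain C8, C10, C6, C3, N2, C9 gives the six positions of the shift. H8 changes partners: H8-C8 breaks and H8-C9 forms. Along the chain, C8-C10 rises to a double bond, C6-C3 rises to a double bond, C10-C6 drops to a single bond, and N2-C9 drops to a double bond. The formal charges are gone on the right.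

So, the open questions. How long are the two bonds to H8 at the saddle point? How far has each come? What charge does H8 carry on the way over? And where does the chain stand by then?

The optimised saddle point has lengths of 1.43 Å for H8-C9 and 1.30 Å for H8-C8 at the transition state. For scale, the ends of the path have H8-C8 at 1.11 Å at the reactant end of the path and H8-C9 at 1.10 Å at the product end of the path.

Bond orders are Wiberg bond orders in the IAO basis and charges are IAO charges, at B3LYP-D3(BJ)/def2-SVP. On progress, H8-C8 has covered 43% of the way to its product bond order at the transition state, and H8-C9 has covered 42% of the way to its product bond order. In the calculation, at the transition state, H8-C8 and H8-C9 are about equally far along.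

For the travelling hydrogen, the calculation has a charge of 0.13 e on H8 at the reactant end of the path and a charge of 0.13 e on H8 at the transition state. Its new partner C9 goes with a charge of -0.08 e on C9 at the reactant end of the path and a charge of 0.01 e on C9 at the transition state.

Along the chain, the saddle point shows a C8-C10 bond order of 1.24, a C6-C3 bond order of 1.30 and a C10-C6 bond order of 1.52. Next to these stands a C3-N2 bond order of 1.43.

Placing it on the path: this is a central transition state, and the path has a single stage.

Now the cost. Energies are given in enthalpy at ωB97M-V/def2-TZVP//B3LYP-D3(BJ)/def2-SVP in the gas phase and a barrier is counted from the reactant at its lowest located minimum, unless something else is named. The climb comes out as a barrier of 12.2 kcal/mol at ωB97M-V/def2-TZVP//B3LYP-D3(BJ)/def2-SVP in the gas phase, in enthalpy, above the reactant at its lowest located minimum. The step ends with a reaction energy of -26.9 kcal/mol at ωB97M-V/def2-TZVP//B3LYP-D3(BJ)/def2-SVP in the gas phase, in enthalpy, between the reactant and the product, each at its lowest located minimum.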